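Can you walk me through `C[C@H](c1ccccc1Cl)[CH:6]=[O+:5][BH-:9](C)C>>C[C@H](c1ccccc1Cl)[CH2:6][O:5][B:9](C)C` and tell me what its barrier comes to?

The bond to be made is H9-C6 and the bond to be broken is B9-H9; those are the two bonds drawn as forming and breaking. As drawn, from left to right, this step is a hydride shift from boron to carbon in the Lewis adduct of a borane and a carbonyl compound.

Let us take the reactant one atom at a time. B9 has four bonds: two to methyl groups, one to H9 and one to O5. It carries a formal minus charge. O5 carries the formal plus charge, with a single bond to B9 and a double bond to C6. C6 bears one hydrogen of its own and is joined to a carbon that has no label.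

That unlabelled carbon is a stereocentre. It bears a methyl group, a hydrogen and a benzene ring, and the ring has a chlorine on the carbon next to the point of attachment. The stereocentre and the ring are drawn the same on both sides of the arrow, and none of their bonds stands among those that change.

The reacting atoms thus lie in a chain, with H9 on B9, B9 on O5 and O5 on C6. H9 leaves the boron end of that chain and ends up on the carbon end.

In the product, C6 bears two hydrogens, the former H9 and the one it already had, and C6-O5 drops to a single bond. B9 now has three bonds, to its two methyl groups and to O5, and the formal charges of the reactant are gone.

On geometries from B3LYP-D3(BJ)/def2-SVP throughout: electronic energies in the gas phase, with barriers from the reactant at its lowest located minimum. The barrier of this step: 15.3 kcal/mol at B3LYP/def2-SVP; 13.2 kcal/mol at B3LYP-D3(BJ)/def2-SVP; the move, -2.1 kcal/mol. Among the 120 steps of its class computed alike the median move is -1.0 kcal/mol; between -1.9 kcal/mol and -0.5 kcal/mol lie eight of ten: this step lies under the lower end of that span. Add the class's median to a barrier at B3LYP/def2-SVP: in eight of ten or more of these steps the sum lay within 0.9 kcal/mol of the barrier at B3LYP-D3(BJ)/def2-SVP; on a next step of the class allow for as much. On this step itself 15.3 kcal/mol with the median added gives 14.3 kcal/mol, 1.1 kcal/mol from the 13.2 kcal/mol at B3LYP-D3(BJ)/def2-SVP: outside that allowance; with nothing added the two barriers lie 2.1 kcal/mol apart; this step is one of the 120 steps counted.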